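On seeing the two structures, the forecaster thought of a shift of the methylamino nitrogen from one carbon to the other, with the imine nitrogen as the link between them. What can be read off the drawing before any number is asked for? The reactant is `C[C:8](N)(/[N:6]=[C:4](\N)O)[NH:2]C` and the product is `C/[C:8](N)=[N:6]\[C:4](N)(O)[NH:2]C`. In the reactant C8 has four single bonds: to a methyl group, to an amino group, to N2 and to N6. C4 is doubly bonded to N6 and carries an amino group and a hydroxyl group. In the product the N2-C8 bond is lost and C4-N2 is a new bond. C8-N6 rises to a double bond, and C4-N6 drops to a single bond. The four reacting atoms N2, C8, N6 and C4 make up a ring of four at the transition state.

How did the forecaster reason from there? The forecaster pictured the lone pair on N2 attacking C4 while the bond from N2 to C8 stretched. It reasoned that a four-centre shift would force both partial bonds to be long at once, and it expected a costly climb for that reason. The forecaster thought that the nitrogen lone pair and the delocalisation of the amidine-type unit would ease that cost compared with a shift among carbons alone. The forecaster judged the two sides to be closely matched in their bonding, so it expected a central transition state. Both changing bonds should then be of like length, the forecaster argued, and both should be stretched beyond an ordinary single bond.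

What has to be known about the geometry? Where N2 stands between its two carbons. The calculation gives, for the saddle point, N2-C8 at 1.58 Å and C4-N2 at 1.69 Å at the transition state.

A length alone does not tell how much bonding there is, and a convention must be named for that: bond orders are Wiberg bond orders in the IAO basis and charges are IAO charges, at B3LYP-D3(BJ)/def2-SVP on the data set's geometries. With it the calculation gives an N2-C8 bond order of 0.81 at the transition state and a C4-N2 bond order of 0.64. On the share of each bond's change: N2-C8 stands at 18% of its change in bond order, and C4-N2 stands at 65% of its change in bond order. On the pair as a whole: the two forming and breaking bonds have made 42% of their change in bond order on average. The two ring bonds to N6 show a C8-N6 bond order of 1.07 and a C4-N6 bond order of 1.20.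

How high is the saddle point? Before an energy can be named, its terms must be fixed: the level is B3LYP-D3/TZVP in the gas phase and the energies are given in electronic energy, unless something else is named; a barrier is counted from the reactant as the data set optimised it on its own. The RGD1 data set reports no path followed from this saddle point at a DFT level; it assigned the saddle point to this reaction with a trained classifier; the energies, at B3LYP-D3/TZVP, are the set's own, and the bond orders and charges are ours, at B3LYP-D3(BJ)/def2-SVP on the set's geometries. The data set lists this step in the opposite direction: the side told here as the reactant is the one that it lists as the product, and the barrier told here is counted from the data set's own energies of the saddle point and of that side. For this shift the calculation gives a barrier of 40.6 kcal/mol in electronic energy at B3LYP-D3/TZVP in the gas phase (above the reactant as the data set optimised it on its own). How do the two sides compare? The calculation gives a reaction energy of -0.7 kcal/mol in electronic energy at B3LYP-D3/TZVP in the gas phase (between the molecules of the two sides, each as the data set optimised it on its own). For the way back it gives a reverse barrier of 41.3 kcal/mol in electronic energy at B3LYP-D3/TZVP in the gas phase (above the product as the data set optimised it on its own).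

Now the verdicts, item by item. On the barrier: the blind forecast of 35.0 kcal/mol for the barrier in electronic energy at B3LYP-D3/TZVP in the gas phase (above the reactant as the data set optimised it on its own) came out 5.6 kcal/mol too low. On the breaking bond: the blind forecast of 2.00 Å for N2-C8 at the transition state came out 0.42 Å too long. On the forming bond: the forecast of 1.95 Å for C4-N2 came out 0.26 Å too long. On the position of the saddle point: the blind forecast that the transition state would be central holds: the saddle point is central.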